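Start with the drawing, and ask what it alone can tell: `COC(=O)[CH:8]=[N+:1]=[N-:9].COC(=O)C[C:5]#[C:6]C>>COC(=O)C[C:5]1=[C:6](C)[N:9]=[N:1][C@@H:8]1C(=O)OC`. On the left, C8 carries an ester group and a hydrogen and is joined to N1, while N9 is the terminal nitrogen of the chain. In the alkyne, C5 carries a methylene group that leads to a second ester group, and C6 carries a methyl group. On the right, C8-C5 and N9-C6 are new bonds, and a ring of five atoms closes through C8, N1, N9, C6 and C5. That ring is drawn with a double bond between C5 and C6 and another between N1 and N9, and C8 keeps its ester group and its hydrogen.

The step drawn here, read from left to right, is a 1,3-dipolar cycloaddition of a diazo compound to an alkyne.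

What has to be known about the climb to the saddle point? How high is it, and in which kind of energy is that height counted? Is there one number, or several? A height needs a convention, and here energies are given in electronic energy at ωB97M-V/def2-TZVP//B3LYP-D3(BJ)/def2-SVP in the gas phase and a barrier is counted from the separated molecules, unless something else is named. On that footing the calculation gives an 18.3 kcal/mol barrier in electronic energy above the separated molecules at ωB97M-V/def2-TZVP//B3LYP-D3(BJ)/def2-SVP in the gas phase.

Does zero-point energy move that number? Including it brings a 19.5 kcal/mol barrier in electronic energy with zero-point energy above the separated molecules at ωB97M-V/def2-TZVP//B3LYP-D3(BJ)/def2-SVP in the gas phase. And for the level that supplied the geometries, how large is the shift? Going from electronic energy to electronic energy with zero-point energy at B3LYP-D3(BJ)/def2-SVP in the gas phase raises the barrier, counted from the separated molecules, by 1.2 kcal/mol.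

Enthalpy is the next kind to check, and it comes out as an 18.8 kcal/mol barrier in enthalpy above the separated molecules at ωB97M-V/def2-TZVP//B3LYP-D3(BJ)/def2-SVP in the gas phase. Going from electronic energy to enthalpy at B3LYP-D3(BJ)/def2-SVP in the gas phase moves the barrier, counted from the separated molecules, by 0.5 kcal/mol: the two values count as about the same.

The free energy of activation is the difference in Gibbs free energy between the saddle point and the starting molecules at a stated temperature and standard state. The harmonic treatment yields a 33.9 kcal/mol barrier in free energy (harmonic, 1 atm) above the separated molecules at ωB97M-V/def2-TZVP//B3LYP-D3(BJ)/def2-SVP in the gas phase. Going from electronic energy to free energy (harmonic, 1 atm) at B3LYP-D3(BJ)/def2-SVP in the gas phase raises the barrier, counted from the separated molecules, by 15.6 kcal/mol.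

Does the handling of the low modes matter? Treating them after Grimme yields a 34.0 kcal/mol barrier in free energy (low modes after Grimme, 1 atm) above the separated molecules at ωB97M-V/def2-TZVP//B3LYP-D3(BJ)/def2-SVP in the gas phase.

And what does the choice of standard state do? Back with the harmonic treatment, the calculation arrives at a 32.0 kcal/mol barrier in free energy (harmonic, 1 M) above the separated molecules at ωB97M-V/def2-TZVP//B3LYP-D3(BJ)/def2-SVP in the gas phase. Going from electronic energy to free energy (harmonic, 1 M) at B3LYP-D3(BJ)/def2-SVP in the gas phase raises the barrier, counted from the separated molecules, by 13.7 kcal/mol. Applying both choices gives a 32.1 kcal/mol barrier in free energy (low modes after Grimme, 1 M) above the separated molecules at ωB97M-V/def2-TZVP//B3LYP-D3(BJ)/def2-SVP in the gas phase.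

Where does the step lead once the ring has closed?

The step shows a -37.1 kcal/mol reaction energy in electronic energy between the minima at the two ends of the path at B3LYP-D3(BJ)/def2-SVP in the gas phase.

It also shows a -43.0 kcal/mol reaction energy in electronic energy between the minima at the two ends of the path at ωB97M-V/def2-TZVP//B3LYP-D3(BJ)/def2-SVP in the gas phase.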